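Let us put the step on the board and read it: `C/[C:1]([CH3:4])=[C:9](\Cl)[CH:3]=[O:6]>>C[C:1](=[CH2:4])/[C:9](Cl)=[CH:3]\[OH:6]`. C1 carries two methyl groups, and C4 is the carbon of the methyl group that holds H4. C9, joined to C1 by the double bond, carries a chlorine and the aldehyde carbon C3. C3 is double-bonded to O6. The drawing tells us which bonds to H4 must change: H4-C4 breaks and H4-O6 forms. In the drawn structures C1-C9 drops to a single bond and C3-O6 drops to a single bond. C4-C1 rises to a double bond, and so does C9-C3.

As drawn, from left to right, this step is a [1,5] sigmatropic shift of hydrogen from a methyl group, cis to the carbonyl group, to the oxygen of an enone or enal, giving a dienol.

What would we expect from these structures alone? One would expect a single smooth path through one transition state. The forecaster reasoned that both partial bonds to H4 would be present there. It concluded that neither bond change would clearly lead. The forecaster argued that the carbonyl group would be worth more than the new carbon-carbon double bond and the hydroxyl group, so that the step should cost energy. That cost should pull the transition state toward the product side and make it late. The forecaster thought shifts of this kind costly in themselves; it expected the energy penalty of the step to come on top.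

Now to the path. What follows is electronic energy at B3LYP-D3(BJ)/def2-SVP in the gas phase, with each barrier counted from the minimum at the reactant end of the path, wherever nothing else is named. The bond orders are of Wiberg's kind, in the IAO basis.

We take H4 between C4 and O6 in the calculation: once 6% of the stretch of the path in which the bonds change lies behind, the electronic energy at B3LYP-D3(BJ)/def2-SVP in the gas phase has come to 10.4 kcal/mol above the minimum at the reactant end of the path; H4-O6 measures 1.81 Å (bond order 0.05), H4-C4 measures 1.10 Å (0.88).

Where does the transition state lie? The transition state lies at 44% of the stretch of the path in which the bonds change. The blind forecast that the transition state would be late does not hold: judged by how far the bond changes have come at the transition state, 54% on average (under 40% early, over 60% late), the transition state is central; the per cent of the stretch says where it lies on the way, which is another measure.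

What do the two bonds to H4 look like at that point? At the transition state, H4-C4 and H4-O6 are about equally far along. The sequence: the blind forecast that the two bonds would change together along the path is left without a verdict here.

How high is the saddle? The climb comes out as a 31.0 kcal/mol barrier at ωB97M-V/def2-TZVP//B3LYP-D3(BJ)/def2-SVP in the gas phase, in electronic energy, above the minimum at the reactant end of the path. Beside it stands a 28.7 kcal/mol barrier at B3LYP-D3(BJ)/def2-SVP in the gas phase, in electronic energy, above the minimum at the reactant end of the path. The blind forecast of 38.0 kcal/mol for the barrier in electronic energy above the minimum at the reactant end of the path at B3LYP-D3(BJ)/def2-SVP in the gas phase lies 9.3 kcal/mol over the calculated value.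

The blind forecast that the path would run in one stage holds: the path has a single stage.

We return to H4-O6 and H4-C4 on the computed path: once 75% of the stretch of the path in which the bonds change lies behind, the electronic energy at B3LYP-D3(BJ)/def2-SVP in the gas phase has come to 19.5 kcal/mol above the minimum at the reactant end of the path; H4-O6 measures 0.99 Å (bond order 0.73), H4-C4 measures 1.75 Å (0.11).

From the point at 75% of that stretch the energy has 7.2 kcal/mol yet to fall to the minimum at the product end of the path. The calculation gives a reaction energy of 12.3 kcal/mol at B3LYP-D3(BJ)/def2-SVP in the gas phase, in electronic energy, between the minima at the two ends of the path.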